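In `C[C:2](=O)[O:5]/[CH:4]=[CH:8]\[CH:1]=[N:9]\c1ccccc1Cl>>C[C:2](=O)[N:9](c1ccccc1Cl)/[CH:1]=[CH:8]\[CH:4]=[O:5]`, N9-C2 is the bond to be made and O5-C2 the bond to be broken. The step drawn here, read from left to right, is a 1,5-shift of an acyl group from oxygen to nitrogen. The reactant holds an enol ester and an imine in one open chain. O5 links the acetyl carbon C2 to the alkene carbon C4, and the chain runs on through C8 and C1 to the imine nitrogen N9. C2 bears a methyl group and a doubly bonded oxygen. C4, C8 and C1 each carry one hydrogen. The double bond between C4 and C8 is drawn with O5 and C1 cis to each other. N9 is doubly bonded to C1 and carries a benzene ring with a chlorine atom ortho to the nitrogen; across the imine double bond, C8 and this ring are drawn trans. The product is an open-chain amide that also contains an aldehyde. N9 now has three neighbours, namely C2, C1 and the ring carbon, and no hydrogen. N9-C1 drops to a single bond. C1-C8 rises to a double bond, drawn with N9 and C4 cis to each other. C8-C4 drops to a single bond. C4-O5 rises to a double bond, which makes C4 the aldehyde carbon and leaves O5 with C4 as its single partner. Neither side carries a formal charge. By reaction energy is meant the difference between the reactant and the product, each at its lowest located minimum; the comparison is of electronic energies in the gas phase; only the level of the energy changes: the geometries are those of B3LYP-D3(BJ)/def2-SVP. At B3LYP/def2-SVP this step's reaction energy is -1.2 kcal/mol; at B3LYP-D3(BJ)/def2-SVP it is -7.6 kcal/mol: the reaction energy shifts by -6.4 kcal/mol. In this class, with 156 steps counted, the same change of level shifts the reaction energy by -2.9 kcal/mol in the median, by -5.6 kcal/mol to -1.0 kcal/mol in eight of ten; this step is among those counted and lies under that span. As to a further step of the class, take 2.9 kcal/mol off the value at B3LYP/def2-SVP, and the result estimates its reaction energy at B3LYP-D3(BJ)/def2-SVP, allowing 2.7 kcal/mol, as far as that span reaches from the median; what the margin covers is the shift's spread among the counted steps, not the error of either level. For this step the rule yields -1.2 kcal/mol less 2.9 kcal/mol, that is -4.1 kcal/mol, where B3LYP-D3(BJ)/def2-SVP gives -7.6 kcal/mol, a gap of 3.5 kcal/mol, outside the margin.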